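`C1C[N+:8]([O-:6])=[CH:4]C1.C1C[C:2](=[O:5])C1`

The ring in which the bonds change holds five atoms at the saddle point, C4, O5, C2, O6 and N8, and the reaction as drawn is `C1C[N+:8]([O-:6])=[CH:4]C1.C1C[C:2](=[O:5])C1>>C1C[N:8]2[O:6][C:2]3(CCC3)[O:5][C@@H:4]2C1`. The step drawn here, read from left to right, is a 1,3-dipolar cycloaddition of a nitrone to a carbonyl group.

What are the two molecules? The one on the left is `C1C[N+:8]([O-:6])=[CH:4]C1`, a nitrone with its carbon-nitrogen double bond, C4-N8, inside a five-membered ring of four carbons and one nitrogen. Its N8 carries a formal positive charge and its O6, bonded to N8 outside the ring, a formal negative charge. The partner is `C1C[C:2](=[O:5])C1`, cyclobutanone, a four-membered carbon ring in which C2 holds O5 by a double bond.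

Which new bonds appear? Two bonds form. C4-O5 forms between the ring carbon of the nitrone and the carbonyl oxygen. O6-C2 forms between the oxygen of the nitrone and the carbonyl carbon.

What becomes of the bonds already there? C4-N8 drops to a single bond. O5-C2 drops to a single bond. O6-N8 is drawn as a single bond on both sides of the arrow. The formal charges on N8 and O6 are gone from the product as drawn, and every atom of both molecules stays in it.

What sits at the reacting atoms? C4 bears one hydrogen and a methylene group of the nitrone ring. N8 bears a methylene group of that same ring, and a chain of three methylene groups in all links N8 to C4. C2 bears two methylene groups of the cyclobutanone ring and no hydrogen. O5 and O6 carry nothing beyond the bonds already named. Neither molecule has a substituent outside its ring apart from these two oxygens.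

What does the product look like? It is `C1C[C@H:4]2[O:5][C:2]3(CCC3)[O:6][N:8]2C1`, with no charge drawn on any atom. C4, O5, C2, O6 and N8 now make a ring of their own. That ring shares the C4-N8 bond with the nitrogen ring of the former nitrone. It shares C2 with the four-membered carbon ring, and C2 is a spiro centre holding O5, O6 and two methylene groups. C4 holds O5, N8, its hydrogen and its methylene group.

Energies are electronic, at B3LYP-D3(BJ)/def2-SVP in the gas phase, counted from the complex of the two partners; how far a bond has come means the share made of its change in Wiberg bond order between the path's two ends. 17.5 kcal/mol is the barrier, -3.7 kcal/mol the reaction energy. The saddle point has C4-O5 at 1.97 Å (bond order 0.36) and O6-C2 at 1.80 Å (bond order 0.52). At the saddle point the two forming bonds have come 47% of their way on the mean; its class, 31 steps computed alike, has a median of 47%, with eight of ten from 44% to 49%: this step lies inside that span. These steps split at their median reaction energy, -6.6 kcal/mol: the more downhill half has its saddle points at a median of 46%, the other half at 47%: within a point of each other: in this class the two halves do not part; this step is of the less downhill half. Three classes, computed alike and ordered by their median reaction energies, each with that median and, behind it, the median of how far the bonds have come at its saddle points: 68 steps of the kind a 1,3-dipolar cycloaddition of a nitrile oxide to a thiocarbonyl group: -35.1 kcal/mol, 23%; 47 steps of the kind an uncatalysed four-centre hydrosilylation of an imine: -28.6 kcal/mol, 46%; this step's own class, 31 steps: -6.6 kcal/mol, 47%. Within 3 points of the median of this step's class: there lie eight of ten or more of its steps, and so much a next step of the class has to allow for. At the more reliable ωB97M-V/def2-TZVP the median reaction energy for the 1,3-dipolar cycloaddition of a nitrile oxide to a thiocarbonyl group would be about -45 kcal/mol in place of -35.1 kcal/mol.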